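In `CC(C)C[C:3]#[N+:7][N-:6][CH:5]=[CH2:2]>>CC(C)C[C:3]1=[N:7][N:6]=[CH:5][CH2:2]1`, the one bond to be made is C3-C2, while the triple bond C3-N7 becomes a double bond and the double bond C5-C2 drops to a single bond.

As drawn, from left to right, this step is a 1,5-electrocyclisation of an N-vinyl nitrile imine.

On the left stands the open chain `[CH2:2]=[CH:5][N-:6][N+:7]#[C:3]CC(C)C`, in which N7 carries a positive formal charge and N6 a negative one. The vinyl group on N6 is made up of C5 and C2. On the right stands `CC(C)C[C:3]1=[N:7][N:6]=[CH:5][CH2:2]1`, an uncharged five-membered ring built from C3, N7, N6, C5 and C2, with its two nitrogens adjacent. The new bond joins the two ends of the chain, and no pair of bonded atoms comes fully apart. N6-C5 rises to a double bond. C3, the carbon at one end of the new bond, carries an isobutyl group. C2, at the other end, is a methylene end with two hydrogens.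

Energies, geometries and harmonic frequencies alike come from B3LYP-D3(BJ)/def2-SVP, gas phase; throughout this class one molecule becomes another; both reaction energies are differences between the reactant and the product, each at its lowest located minimum, product side less reactant side; 298.15 K, every species an ideal gas at 1 atm. The correction of this step is +2.7 kcal/mol: its reaction energy is -36.6 kcal/mol in electronic energy and -33.9 kcal/mol in free energy. The correction splits into +0.5 kcal/mol from zero-point energy and thermal enthalpy and +2.2 kcal/mol from the entropy term. Over all 14,077 computed steps in which one molecule becomes another, whatever their class, none larger than 26 non-hydrogen atoms, the correction has a median of 0.0 kcal/mol, and four in five lie between -1.7 kcal/mol and +2.8 kcal/mol; a step of an unknown class can go by its electronic reaction energy alone, give or take 2.8 kcal/mol. +3.5 kcal/mol is the median correction of 133 counted steps of this one class; four in five of them lie from +2.4 kcal/mol to +4.0 kcal/mol; this step's own correction lies inside that range. With the class known, add 3.5 kcal/mol to a further step's electronic reaction energy to get the one in free energy, with a margin of 1.1 kcal/mol (how far that range reaches from its median); the two margins come from how far the corrections scatter; the error of the level itself is in neither. This step by the coarser rule: -36.6 kcal/mol unchanged, against -33.9 kcal/mol from the calculation, a gap of 2.7 kcal/mol, inside that rule's margin of 2.8 kcal/mol. The class's rule, worked likewise: -36.6 kcal/mol plus 3.5 kcal/mol gives -33.1 kcal/mol, 0.8 kcal/mol from the computed -33.9 kcal/mol, inside the class's margin of 1.1 kcal/mol; the nearer estimate is the class's. This step's electronic reaction energy is better taken from ωB97M-V/def2-TZVP, which on the same geometries gives -48.0 kcal/mol.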